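Which bonds have to be made and which broken in `O=[S@:5](C1CCCC1)[O:2][CH2:4][C:6]#[CH:9]>>O=[S@@:5](C1CCCC1)([CH:9]=[C:6]=[CH2:4])=[O:2]`? C9-S5 forms and C4-O2 breaks. That is the whole list of drawn sigma changes, and you can read it straight from the labels. Look at the rest of the skeleton as well. On the left, S5 has three neighbours: the cyclopentyl ring, a doubly bonded oxygen and O2. On the right it has four, with C9 as the new one. The three-carbon chain changes its drawing too. C6-C4 rises to a double bond, the triple bond C9-C6 becomes a double bond, and O2-S5 rises to a double bond. The step drawn here, read from left to right, is a [2,3] rearrangement of a propargyl sulfinate to an allenyl sulfone.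

At the saddle point the reacting atoms S5, O2, C4, C6 and C9 form a ring of five atoms. What does it cost to reach that point? And how far does the number differ from one level to another? Here is the setting. The saddle point and the minima on both sides were optimised at B3LYP-D3(BJ)/def2-SVP, and every other level here is a single point on those geometries. The level is B3LYP-D3(BJ)/def2-SVP in the gas phase and the energies are given in electronic energy, unless something else is named; a barrier is counted from the reactant at its lowest located minimum.

Now leave the geometries alone and change only the level. You will take the levels in this order: the two that keep one functional on another basis set, then the two that keep the basis set and change the functional. What does B3LYP/6-31G(d) do to the barrier? In electronic energy in the gas phase, the change from B3LYP-D3(BJ)/def2-SVP to B3LYP/6-31G(d)//B3LYP-D3(BJ)/def2-SVP lowers the barrier, counted from the reactant at its lowest located minimum, by 1.6 kcal/mol. And B3LYP-D3(BJ)/6-31G(d)? In electronic energy in the gas phase, the change from B3LYP-D3(BJ)/def2-SVP to B3LYP-D3(BJ)/6-31G(d)//B3LYP-D3(BJ)/def2-SVP lowers the barrier, counted from the reactant at its lowest located minimum, by 3.6 kcal/mol. Turn to the other functionals. What about PBE0-D3(BJ)/def2-SVP? In electronic energy in the gas phase, the change from B3LYP-D3(BJ)/def2-SVP to PBE0-D3(BJ)/def2-SVP//B3LYP-D3(BJ)/def2-SVP lowers the barrier, counted from the reactant at its lowest located minimum, by 4.5 kcal/mol. And ωB97X-D/def2-SVP? In electronic energy in the gas phase, the change from B3LYP-D3(BJ)/def2-SVP to ωB97X-D/def2-SVP//B3LYP-D3(BJ)/def2-SVP moves the barrier, counted from the reactant at its lowest located minimum, by 0.8 kcal/mol, which counts as about the same.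

Those were the shifts. Where do the barriers themselves stand, then? With the saddle point and the minima on both sides kept as optimised at B3LYP-D3(BJ)/def2-SVP, the barrier in electronic energy above the reactant at its lowest located minimum in the gas phase comes to 33.7 kcal/mol at B3LYP-D3(BJ)/def2-SVP, 32.1 kcal/mol at B3LYP/6-31G(d), 30.1 kcal/mol at B3LYP-D3(BJ)/6-31G(d), 29.2 kcal/mol at PBE0-D3(BJ)/def2-SVP and 34.5 kcal/mol at ωB97X-D/def2-SVP.

One question is left: what does the step give overall, from `C#CCO[S@](=O)C1CCCC1` to `C=C=CS(=O)(=O)C1CCCC1`? The calculation arrives at a -1.5 kcal/mol reaction energy in electronic energy between the separate, relaxed molecules of the two sides at B3LYP-D3(BJ)/def2-SVP in the gas phase. Next stands a -5.9 kcal/mol reaction energy in electronic energy between the separate, relaxed molecules of the two sides at B3LYP/6-31G(d)//B3LYP-D3(BJ)/def2-SVP in the gas phase. Beside it you have a -6.6 kcal/mol reaction energy in electronic energy between the separate, relaxed molecules of the two sides at B3LYP-D3(BJ)/6-31G(d)//B3LYP-D3(BJ)/def2-SVP in the gas phase. Then comes a -5.5 kcal/mol reaction energy in electronic energy between the separate, relaxed molecules of the two sides at PBE0-D3(BJ)/def2-SVP//B3LYP-D3(BJ)/def2-SVP in the gas phase. Last comes a -2.5 kcal/mol reaction energy in electronic energy between the separate, relaxed molecules of the two sides at ωB97X-D/def2-SVP//B3LYP-D3(BJ)/def2-SVP in the gas phase. Outside that comparison, ωB97M-V/def2-TZVP, which benchmarks usually find more accurate, gives this step a barrier of 27.3 kcal/mol and a reaction energy of -15.2 kcal/mol on the same geometries.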